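What can be trusted before any energy is named? Only the drawing: `C[N:6]=[N+:8]=[N-:5].c1coc(C[C:1]#[CH:2])n1>>C[n:6]1[n:8][n:5][c:1](Cc2ncco2)[cH:2]1`. On the azide, N6 carries the methyl group, while N5 is the terminal nitrogen, bonded to N8 alone. On the alkyne, C2 is the end carbon and bears a hydrogen. Its neighbour C1 bears the methylene group that links the triple bond to a five-membered ring of three carbons, one oxygen and one nitrogen.

Which bonds have to be made? Two bonds form: N6-C2 and N5-C1. The step drawn here, read from left to right, is a 1,3-dipolar cycloaddition of an azide to an alkyne. In the product the methyl group stands on N6, the hydrogen stands on C2 and the methylene group stands on C1, in a new five-membered ring of N6, N8, N5, C1 and C2.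

Where does the geometry come from? The saddle point and the minima on both sides were optimised at B3LYP-D3(BJ)/def2-SVP, and every other level named here is a single point on those geometries. At the saddle point, the reacting atoms form a ring of five atoms.

Two things remain open. How far does the barrier differ from level to level? And what does the reaction energy come to at each of them? Any answer needs a convention: the level is B3LYP-D3(BJ)/def2-SVP in the gas phase, the energies are given in electronic energy and a barrier is counted from the separated molecules, unless something else is named.

What does a change of basis set alone do? In electronic energy in the gas phase, the change from B3LYP-D3(BJ)/def2-SVP to B3LYP-D3(BJ)/def2-TZVP//B3LYP-D3(BJ)/def2-SVP raises the barrier, counted from the separated molecules, by 3.6 kcal/mol. And a level with another functional and another basis set? In electronic energy in the gas phase, the change from B3LYP-D3(BJ)/def2-SVP to M06-2X/6-31G(d)//B3LYP-D3(BJ)/def2-SVP raises the barrier, counted from the separated molecules, by 3.9 kcal/mol. A sceptic asks the same of the remaining level, which has a functional and a basis set of its own. In electronic energy in the gas phase, the change from B3LYP-D3(BJ)/def2-SVP to ωB97M-V/def2-TZVP//B3LYP-D3(BJ)/def2-SVP raises the barrier, counted from the separated molecules, by 5.6 kcal/mol.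

A shift is only a difference, so what are the barriers themselves? The barrier in electronic energy above the separated molecules in the gas phase, always with the saddle point and the minima on both sides as optimised at B3LYP-D3(BJ)/def2-SVP, comes to 13.6 kcal/mol at B3LYP-D3(BJ)/def2-SVP, 17.2 kcal/mol at B3LYP-D3(BJ)/def2-TZVP, 17.5 kcal/mol at M06-2X/6-31G(d) and 19.2 kcal/mol at ωB97M-V/def2-TZVP.

Last, what separates the two sides of the step in energy? The calculation gives a -78.4 kcal/mol reaction energy at B3LYP-D3(BJ)/def2-SVP in the gas phase, in electronic energy, between the separate, relaxed molecules of the two sides. With the change of basis set comes a -70.0 kcal/mol reaction energy at B3LYP-D3(BJ)/def2-TZVP//B3LYP-D3(BJ)/def2-SVP in the gas phase, in electronic energy, between the separate, relaxed molecules of the two sides. The next level brings a -83.6 kcal/mol reaction energy at M06-2X/6-31G(d)//B3LYP-D3(BJ)/def2-SVP in the gas phase, in electronic energy, between the separate, relaxed molecules of the two sides. The remaining level brings a -78.0 kcal/mol reaction energy at ωB97M-V/def2-TZVP//B3LYP-D3(BJ)/def2-SVP in the gas phase, in electronic energy, between the separate, relaxed molecules of the two sides.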